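`[N-:4]=[N+:6]=[O:5].C[C:2]#[C:3]c1ccoc1`

Groups at the reacting atoms, read off the drawing: C2 of the alkyne carries a methyl group, and C3 carries a furan ring, joined through a ring carbon that has no bond to the ring oxygen: `[N-:4]=[N+:6]=[O:5].C[C:2]#[C:3]c1ccoc1>>C[c:2]1[o:5][n:6][n:4][c:3]1-c1ccoc1`. The step drawn here, read from left to right, is a 1,3-dipolar cycloaddition of nitrous oxide to an alkyne. Nitrous oxide, `[N-:4]=[N+:6]=[O:5]`, is drawn as a three-atom chain with N6 in the middle, a formal plus charge on N6, a formal minus charge on N4, and O5 at the other end. The alkyne, `C[C:2]#[C:3]c1ccoc1`, has a carbon substituent at each end of its triple bond, and neither alkyne carbon bears a hydrogen. Two bonds form: O5-C2 joins the oxygen end of the chain to the methyl-bearing carbon, and N4-C3 joins the nitrogen end to the furan-bearing carbon. O5-N6, a double bond in nitrous oxide, drops to a single bond. C2-C3, a triple bond in the alkyne, drops to a double bond. New in the product, `C[c:2]1[o:5][n:6][n:4][c:3]1-c1ccoc1`, is a ring of five atoms with the formal charges gone; C2 now bears O5 and C3 now bears N4. Geometries from B3LYP-D3(BJ)/def2-SVP; on them electronic energies in the gas phase, barriers from the separated molecules. This step's barrier reads 28.6 kcal/mol at B3LYP/def2-SVP and 23.6 kcal/mol at B3LYP-D3(BJ)/def2-SVP, a move by -5.0 kcal/mol. In its class the 119 steps computed alike have a median move of -4.4 kcal/mol; between -5.2 kcal/mol and -3.9 kcal/mol fall eight of ten moves: this step lies inside that span. For a next step of this class computed alike, add the class's median to its barrier at B3LYP/def2-SVP and allow 0.8 kcal/mol either way for the barrier at B3LYP-D3(BJ)/def2-SVP: no fewer than eight of ten counted steps lay within the allowance. By themselves this step's two barriers differ by 5.0 kcal/mol; the sum with the median, 24.2 kcal/mol, is 0.6 kcal/mol off, within the allowance. This step belongs to the 119 steps counted.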